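`COc1ccc([CH:7]=[N+:5]=[N-:2])cc1.N#CC[C:4]#[CH:3]`

What sits on the reacting atoms? C7 carries a hydrogen and the para-methoxyphenyl ring, and it is bonded to N5, which is bonded to the terminal nitrogen N2. On the other partner, C3 carries a hydrogen and C4 carries the cyanomethyl group. The reaction as drawn is `COc1ccc([CH:7]=[N+:5]=[N-:2])cc1.N#CC[C:4]#[CH:3]>>COc1ccc([C@@H:7]2[N:5]=[N:2][CH:3]=[C:4]2CC#N)cc1`.

As drawn, from left to right, this step is a 1,3-dipolar cycloaddition of a diazo compound to an alkyne.

What has to change? C7-C4 forms and N2-C3 forms, so two new bonds close a ring of five atoms. C7-N5 drops to a single bond, and the triple bond C4-C3 becomes a double bond.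

What would one expect from these groups? The forecaster reasoned that the para-methoxyphenyl group should make C7 more nucleophilic and speed its attack on the alkyne. It reasoned that the cyanomethyl group should slightly lower the empty orbital of the alkyne. It judged that neither partner carried a strongly activating acceptor. It expected a barrier somewhat eased by the aryl group. The forecaster reasoned that two pi bonds would be traded for two new sigma bonds. It expected an exothermic step.

What must be settled before a barrier means anything? Here the level is ωB97M-V/def2-TZVP//B3LYP-D3(BJ)/def2-SVP in the gas phase, energies are told in electronic energy and a barrier is measured from the separated molecules, save where something else is named. The calculation finds a barrier of 11.6 kcal/mol above the separated molecules, in electronic energy at ωB97M-V/def2-TZVP//B3LYP-D3(BJ)/def2-SVP in the gas phase. The blind forecast of 14.0 kcal/mol for the barrier in electronic energy above the separated molecules at ωB97M-V/def2-TZVP//B3LYP-D3(BJ)/def2-SVP in the gas phase lies 2.4 kcal/mol over the calculated value.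

That count treats the atoms as standing still, so the next thing to ask is what vibration does to it. Zero-point energy is the vibrational energy that a molecule keeps even at the bottom of its well. With that term the saddle point stands at a barrier of 12.8 kcal/mol above the separated molecules, in electronic energy with zero-point energy at ωB97M-V/def2-TZVP//B3LYP-D3(BJ)/def2-SVP in the gas phase. What about heat? Enthalpy brings a barrier of 12.3 kcal/mol above the separated molecules, in enthalpy at ωB97M-V/def2-TZVP//B3LYP-D3(BJ)/def2-SVP in the gas phase. Free energy brings a barrier of 25.5 kcal/mol above the separated molecules, in free energy (harmonic, 1 atm) at ωB97M-V/def2-TZVP//B3LYP-D3(BJ)/def2-SVP in the gas phase. Does the handling of low modes matter? Their treatment after Grimme yields a barrier of 26.5 kcal/mol above the separated molecules, in free energy (low modes after Grimme, 1 atm) at ωB97M-V/def2-TZVP//B3LYP-D3(BJ)/def2-SVP in the gas phase. And the standard state? The two free energies then stand at a barrier of 23.6 kcal/mol above the separated molecules, in free energy (harmonic, 1 M) at ωB97M-V/def2-TZVP//B3LYP-D3(BJ)/def2-SVP in the gas phase and a barrier of 24.6 kcal/mol above the separated molecules, in free energy (low modes after Grimme, 1 M) at ωB97M-V/def2-TZVP//B3LYP-D3(BJ)/def2-SVP in the gas phase.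

From where should the count start? The two partners can also sit together as a complex. Counted from that complex, the saddle point lies at a barrier of 19.7 kcal/mol above the complex of the two partners, in electronic energy at ωB97M-V/def2-TZVP//B3LYP-D3(BJ)/def2-SVP in the gas phase. The same complex also gives a barrier of 21.7 kcal/mol above the complex of the two partners, in free energy (harmonic, 1 atm) at ωB97M-V/def2-TZVP//B3LYP-D3(BJ)/def2-SVP in the gas phase.

Where does the step lead?

The path shows a reaction energy that comes to -48.5 kcal/mol between the minima at the two ends of the path, in electronic energy at ωB97M-V/def2-TZVP//B3LYP-D3(BJ)/def2-SVP in the gas phase.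

The calculation also has a reaction energy that comes to -43.4 kcal/mol between the minima at the two ends of the path, in electronic energy at B3LYP-D3(BJ)/def2-SVP in the gas phase.

The step brings a reaction energy that comes to -56.7 kcal/mol between the separate, relaxed molecules of the two sides, in electronic energy at ωB97M-V/def2-TZVP//B3LYP-D3(BJ)/def2-SVP in the gas phase.

The blind forecast of -45.0 kcal/mol for the reaction energy in electronic energy between the separate, relaxed molecules of the two sides at ωB97M-V/def2-TZVP//B3LYP-D3(BJ)/def2-SVP in the gas phase lies 11.7 kcal/mol over the calculated value.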